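I start with what is drawn. One molecule is `CC(=O)[N-:9][N+:6](C)=[CH2:7]`. C7 is a terminal methylene carbon, doubly bonded to N6. N6 carries a methyl group and a formal positive charge. Next to it sits N9, with a formal negative charge and an acetyl group. The three atoms C7, N6 and N9 stand in a row.

The other molecule is `CC(=O)N[CH:5]=[CH2:2]`. C2 is a terminal methylene carbon, doubly bonded to C5. C5 carries one hydrogen and the nitrogen of an acetamide group.

Now the product, `CC(=O)N[C@H:5]1[CH2:7][N:6](C)[N:9](C(C)=O)[CH2:2]1`. I trace the ring: C5, C7, N6, N9, C2, and back to C5. That is a five-membered ring. C7-C5 is a new bond. N9-C2 is a new bond. C7-N6 drops to a single bond. C5-C2 drops to a single bond. The formal charges on the two nitrogens are gone. C5 has become a stereocentre and keeps its acetamide nitrogen. Two molecules have become one.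

The saddle point of this step has the endo shape. It was located at B3LYP-D3(BJ)/def2-SVP, and so were the minima on both sides. Every other level is a single point on those structures.

What do I want to know? How high is the barrier at the level that gave the structures? What does each of the other levels make of it? By how much does each differ from the first?

I fix the convention before any number: energies are given in electronic energy at B3LYP-D3(BJ)/def2-SVP in the gas phase, unless something else is named, and a barrier is counted from the separated molecules. For the geometry's own level the calculation gives a barrier of 7.9 kcal/mol in electronic energy above the separated molecules at B3LYP-D3(BJ)/def2-SVP in the gas phase.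

I go on level by level, keeping the basis set for the next one. Here I find a barrier of 17.7 kcal/mol in electronic energy above the separated molecules at B3LYP/def2-SVP//B3LYP-D3(BJ)/def2-SVP in the gas phase. Then comes a barrier of 12.0 kcal/mol in electronic energy above the separated molecules at B3LYP-D3(BJ)/def2-TZVP//B3LYP-D3(BJ)/def2-SVP in the gas phase. After that I take a barrier of 11.4 kcal/mol in electronic energy above the separated molecules at M06-2X/6-311+G(d,p)//B3LYP-D3(BJ)/def2-SVP in the gas phase. The fifth entry is a barrier of 12.2 kcal/mol in electronic energy above the separated molecules at ωB97X-D/6-311+G(d,p)//B3LYP-D3(BJ)/def2-SVP in the gas phase. The series closes with a barrier of 14.1 kcal/mol in electronic energy above the separated molecules at ωB97X-D/def2-TZVP//B3LYP-D3(BJ)/def2-SVP in the gas phase.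

The reaction energy gets the same treatment. At the geometry's own level the step has a reaction energy in electronic energy between the separate, relaxed molecules of the two sides at B3LYP-D3(BJ)/def2-SVP in the gas phase that comes to -42.9 kcal/mol. Next I note a reaction energy in electronic energy between the separate, relaxed molecules of the two sides at B3LYP/def2-SVP//B3LYP-D3(BJ)/def2-SVP in the gas phase that comes to -34.4 kcal/mol. The third value is a reaction energy in electronic energy between the separate, relaxed molecules of the two sides at B3LYP-D3(BJ)/def2-TZVP//B3LYP-D3(BJ)/def2-SVP in the gas phase that comes to -35.5 kcal/mol. Then I have a reaction energy in electronic energy between the separate, relaxed molecules of the two sides at M06-2X/6-311+G(d,p)//B3LYP-D3(BJ)/def2-SVP in the gas phase that comes to -45.7 kcal/mol. There follows a reaction energy in electronic energy between the separate, relaxed molecules of the two sides at ωB97X-D/6-311+G(d,p)//B3LYP-D3(BJ)/def2-SVP in the gas phase that comes to -46.9 kcal/mol. The remaining one is a reaction energy in electronic energy between the separate, relaxed molecules of the two sides at ωB97X-D/def2-TZVP//B3LYP-D3(BJ)/def2-SVP in the gas phase that comes to -44.8 kcal/mol.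

Now the shifts of the barrier, in the same order. Set against B3LYP-D3(BJ)/def2-SVP, B3LYP/def2-SVP//B3LYP-D3(BJ)/def2-SVP raises the barrier, counted from the separated molecules, by 9.7 kcal/mol, both in electronic energy in the gas phase. Set against B3LYP-D3(BJ)/def2-SVP, B3LYP-D3(BJ)/def2-TZVP//B3LYP-D3(BJ)/def2-SVP raises the barrier, counted from the separated molecules, by 4.0 kcal/mol, both in electronic energy in the gas phase. Set against B3LYP-D3(BJ)/def2-SVP, M06-2X/6-311+G(d,p)//B3LYP-D3(BJ)/def2-SVP raises the barrier, counted from the separated molecules, by 3.4 kcal/mol, both in electronic energy in the gas phase. Set against B3LYP-D3(BJ)/def2-SVP, ωB97X-D/6-311+G(d,p)//B3LYP-D3(BJ)/def2-SVP raises the barrier, counted from the separated molecules, by 4.3 kcal/mol, both in electronic energy in the gas phase. Set against B3LYP-D3(BJ)/def2-SVP, ωB97X-D/def2-TZVP//B3LYP-D3(BJ)/def2-SVP raises the barrier, counted from the separated molecules, by 6.2 kcal/mol, both in electronic energy in the gas phase.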